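`C=C[C:7]#[N+:3][O-:8].C1CC[C:4](=[S:6])CC1`

Five atoms make up the ring in which the bonds change: C7, N3, O8, C4 and S6. For the vinyl member the reaction as drawn is `C=C[C:7]#[N+:3][O-:8].C1CC[C:4](=[S:6])CC1>>C=C[C:7]1=[N:3][O:8][C:4]2(CCCCC2)[S:6]1`, and for the hydrogen member it is `[CH:7]#[N+:3][O-:8].C1CC[C:4](=[S:6])CC1>>C1CC[C:4]2(CC1)[O:8][N:3]=[CH:7][S:6]2`.

Which bonds have to change? Two bonds form, C7-S6 and O8-C4. S6-C4, a double bond in `S=C1CCCCC1`, drops to a single bond. C7-N3 is drawn as a triple bond on the left and as a double bond on the right. N3 carries a positive formal charge and O8 a negative one at the start, and both charges are gone from the drawn product.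

What separates the two reactions? One group, on C7: a vinyl group in `C=C[C:7]#[N+:3][O-:8]` and a hydrogen in `[CH:7]#[N+:3][O-:8]`. C7 gains a bond in this step, C7-S6, and the varied group stands directly on that reacting atom. Nothing else differs. That leaves three open questions. What happens to the barrier? How far has each new bond come at the transition state? Where does each member end?

For the energies from here on, the level is ωB97M-V/def2-TZVP//B3LYP-D3(BJ)/def2-SVP in the gas phase and the energies are given in electronic energy, unless something else is named; a barrier is counted from the separated molecules. Between the two members, the calculation has this result for the barrier: going from the hydrogen member to the vinyl member lowers the barrier in electronic energy above the separated molecules at ωB97M-V/def2-TZVP//B3LYP-D3(BJ)/def2-SVP in the gas phase by 2.5 kcal/mol, from 6.0 kcal/mol to 3.5 kcal/mol.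

Now the transition states. How far has C7-S6 come, the new bond on the atom that carries the group? How far has O8-C4 come, at the other side of the ring? And how evenly do the two change? For all of this, bond orders are Wiberg bond orders in the IAO basis, at B3LYP-D3(BJ)/def2-SVP. The two members are about the same in the mean share of their change in bond order that the two forming bonds have made, the share of its change in bond order that C7-S6 has made, the share of its change in bond order that O8-C4 has made and the synchronicity, all at the transition state.

Where do the saddle points lie between the two sides of the reaction? The transition state is early in both members.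

Where does each member end? The vinyl member closes to `C=C[C:7]1=[N:3][O:8][C:4]2(CCCCC2)[S:6]1` and the hydrogen member to `[CH:7]1=[N:3][O:8][C:4]2(CCCCC2)[S:6]1`, each with a five-membered ring of C7, N3, O8, C4 and S6. For the whole step, the reaction energy in electronic energy between the separate, relaxed molecules of the two sides at ωB97M-V/def2-TZVP//B3LYP-D3(BJ)/def2-SVP in the gas phase for the hydrogen member, -48.4 kcal/mol, is higher than that for the vinyl member, -49.8 kcal/mol.

And what do the barriers look like with the method that optimised the structures? The barrier in electronic energy above the separated molecules at B3LYP-D3(BJ)/def2-SVP in the gas phase for the vinyl member, -0.4 kcal/mol, is lower than that for the hydrogen member, 2.1 kcal/mol.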